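`C1CC1[N+:1](=[CH2:6])[O-:7].FC(F)[C:9]1=[CH:2]CCC1`

In both reactions the alkene `FC(F)[C:9]1=[CH:2]CCC1` meets a partner built around the same three atoms: the methylene carbon C6, the positively charged N1 and the negatively charged O7. The alkene carbons are C2, which bears a hydrogen, and C9, which bears the difluoromethyl group. For the cyclopropyl member the whole change is drawn as `C1CC1[N+:1](=[CH2:6])[O-:7].FC(F)[C:9]1=[CH:2]CCC1>>FC(F)[C@@:9]12CCC[C@@H:2]1[CH2:6][N:1](C1CC1)[O:7]2`, and for the ethyl member as `CC[N+:1](=[CH2:6])[O-:7].FC(F)[C:9]1=[CH:2]CCC1>>CC[N:1]1[CH2:6][C@H:2]2CCC[C@@:9]2(C(F)F)[O:7]1`. In each, C6-C2 and O7-C9 form, while C6-N1 and C2-C9 each drops to a single bond.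

The one change is the group on N1: cyclopropyl in `[CH2:6]=[N+:1]([O-:7])C1CC1`, ethyl in `[CH2:6]=[N+:1]([O-:7])CC`. N1 takes no new bond itself. The group stands next to C6 and O7, the two atoms of that partner that do take one. What does this swap do to the barrier? Does it show in C6-C2, in O7-C9, or in neither? And where does each reaction end?

The energies share one convention: energies are given in electronic energy at ωB97M-V/def2-TZVP//B3LYP-D3(BJ)/def2-SVP in the gas phase and a barrier is counted from the separated molecules, unless something else is named. In the calculation, from the ethyl member to the cyclopropyl member the barrier in electronic energy above the separated molecules at ωB97M-V/def2-TZVP//B3LYP-D3(BJ)/def2-SVP in the gas phase goes up by 2.5 kcal/mol, from 9.9 kcal/mol to 12.4 kcal/mol.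

Now the two transition states, where the reacting atoms form a ring of five atoms in each member. The charges are IAO charges and the bond orders are of Wiberg's kind, in the IAO basis, at B3LYP-D3(BJ)/def2-SVP. As for the position along the path, the transition state is early in both members. C6 is bonded to N1, and O7 lies on its other side, so these two new bonds are the ones to examine, along with the charges at their ends. For those two bonds and the four atoms that carry them, the two members are about the same in the share of its change in bond order that C6-C2 has made, the share of its change in bond order that O7-C9 has made, the charge on C6, the charge on O7, the charge on C2 and the charge on C9, all at the transition state.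

The step ends in `FC(F)[C@@]12CCC[C@@H]1CN(C1CC1)O2` for the cyclopropyl member and in `CCN1C[C@H]2CCC[C@@]2(C(F)F)O1` for the ethyl member. Between these end points, the reaction energy in electronic energy between the separate, relaxed molecules of the two sides at ωB97M-V/def2-TZVP//B3LYP-D3(BJ)/def2-SVP in the gas phase for the cyclopropyl member, -40.8 kcal/mol, is lower than that for the ethyl member, -39.0 kcal/mol. Last come the two barriers at the level of the geometries, where the barrier in electronic energy above the separated molecules at B3LYP-D3(BJ)/def2-SVP in the gas phase for the ethyl member, 3.4 kcal/mol, is lower than that for the cyclopropyl member, 6.4 kcal/mol.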